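Methyl groups sit on two of the three nitrogens of the left-hand molecule, a trifluoroacetyl group sits on the third, and each alkene carbon carries a methyl group: `C/[N:1]=[N+:7](\C)[N-:2]C(=O)C(F)(F)F.C/[CH:9]=[CH:6]\C>>C[N:1]1[N:7](C)[N:2](C(=O)C(F)(F)F)[C@H:6](C)[C@@H:9]1C`. The step drawn here, read from left to right, is a 1,3-dipolar cycloaddition of an azimine to an alkene. The azimine is a chain of three nitrogens. N1 at one end carries a methyl group and is drawn double-bonded to the middle atom, N7, which carries the second methyl group and a formal positive charge. N2 at the other end carries the formal negative charge and is bonded to the carbonyl carbon of the trifluoroacetyl group, whose other carbon holds the three fluorines. The alkene is a four-carbon chain with its double bond, C9-C6, in the middle. C9 and C6 each carry one hydrogen and one methyl group, and the two methyl groups are drawn on the same side of that double bond. The product is one neutral molecule built on a saturated five-membered ring of three nitrogens and two carbons, with no formal charges drawn on it. N1-C9 forms, and N2-C6 forms. N1-N7 drops to a single bond, and C9-C6 drops to a single bond. Each of the three ring nitrogens now has three single bonds, and C6 and C9 are drawn as stereocentres. One set of geometries, optimised at B3LYP-D3(BJ)/def2-SVP, serves both levels; each reaction energy is taken between the separate, relaxed molecules of the two sides; the energies are electronic, in the gas phase. The reaction energy of this step is -41.6 kcal/mol at M06-2X/def2-TZVP, -43.9 kcal/mol at ωB97M-V/def2-TZVP: the reaction energy shifts by -2.3 kcal/mol. Over 232 counted steps of this class, the shift has a median of -2.1 kcal/mol, eight of ten from -2.6 kcal/mol to -1.2 kcal/mol; this step is among those counted and lies inside that span. For a further step in this class, take 2.1 kcal/mol off its reaction energy at M06-2X/def2-TZVP to estimate the one at ωB97M-V/def2-TZVP; 0.9 kcal/mol is the margin, as far as that span reaches from the median; that margin is on the change of level alone. Worked on this step, -41.6 kcal/mol less 2.1 kcal/mol makes -43.7 kcal/mol, against -43.9 kcal/mol at ωB97M-V/def2-TZVP; the difference, 0.2 kcal/mol, is inside the margin.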